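`O=[c:2]1[o:4][c:5](-c2ccccc2Cl)[n:8][s:1]1>>O=[C:2]=[O:4].Clc1ccccc1[C:5]#[N+:8][S-:1]`

`O=[c:2]1[o:4][c:5](C2CC2)[n:8][s:1]1>>O=[C:2]=[O:4].C1CC1[C:5]#[N+:8][S-:1]`

Each of the two reactions drawn here, read from left to right, is a loss of carbon dioxide from a 1,3,4-oxathiazol-2-one to a nitrile sulfide.

The 2-chlorophenyl member and the cyclopropyl member start from the same five-membered ring, whose atoms in drawn order are S1, C2, O4, C5 and N8. C2 carries an exocyclic carbonyl oxygen and is bonded to S1 and O4, while N8 links S1 to C5. Two ring bonds break in each reaction: C5-O4 and S1-C2. These two cuts divide the ring into a fragment of C2, O4 and the carbonyl oxygen, and a fragment of C5, N8 and S1. No bond forms between atoms that were unbonded in the reactant. C2-O4 rises to a double bond, and that fragment is carbon dioxide, the same product in both reactions. The other fragment is an open chain with C5 triply bonded to N8 and N8 bonded to S1, drawn with a formal positive charge on N8 and a formal negative charge on S1. The one group that changes sits on C5, an atom that loses its bond to O4, and it stays there in the product. In the 2-chlorophenyl member this group is a benzene ring attached to C5, with chlorine on the ring carbon next to the point of attachment. In the cyclopropyl member it is a three-membered carbon ring attached to C5 through one of its carbons.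

Every barrier below is computed at B3LYP-D3(BJ)/def2-SVP in the gas phase; each structure is optimised at B3LYP-D3(BJ)/def2-SVP, and the harmonic frequencies are computed on it at the same level; for either member a barrier is the height above the reactant at its lowest located minimum; which barrier is the lower is said only for gaps over 1.0 kcal/mol; to get the zero-point-corrected energy, the harmonic vibrations' zero-point energy is added to the electronic energy. In electronic energy the calculation gives 31.0 kcal/mol for the 2-chlorophenyl member and 34.1 kcal/mol for the cyclopropyl member, a gap of 3.1 kcal/mol with the 2-chlorophenyl member as the lower. The 2-chlorophenyl member's barrier stands at 29.0 kcal/mol and the cyclopropyl member's at 31.8 kcal/mol in the zero-point-corrected energy; between the two lies a gap of 2.8 kcal/mol, the 2-chlorophenyl member being the lower. Between electronic energy and the zero-point-corrected energy the two barriers move by -2.0 kcal/mol (the 2-chlorophenyl member) and -2.3 kcal/mol (the cyclopropyl member); the gap, the cyclopropyl member's barrier less the 2-chlorophenyl member's, goes from +3.1 kcal/mol to +2.8 kcal/mol: a move of 0.3 kcal/mol. Taking the counted pairs of the class together, 189 pairs of 157 reactions, barriers move by 2.1 kcal/mol in the median, gaps by 0.1 kcal/mol, each taken without its sign; in eight of ten pairs the gap moves by 0.1 kcal/mol at most; of the 73 pairs whose gap is called in electronic energy, the order is kept in the zero-point-corrected energy by 69, turned round by none and too close to call for 4; this pair is one of those counted. If a further pair of this class is in question, what the gap is in electronic energy serves as the estimate in the zero-point-corrected energy, and 0.1 kcal/mol is what eight of ten keep within; a single barrier is another matter: its median move, 2.1 kcal/mol, is at least twice the gap's, 0.1 kcal/mol; how true the harmonic treatment is lies outside these numbers. The gap of this pair moves by 0.3 kcal/mol, which lies beyond the 0.1 kcal/mol of eight in ten; the pair's order holds: the 2-chlorophenyl member has the lower barrier in electronic energy and in the zero-point-corrected energy.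

How often such an estimate holds was counted on some computed cases of the class; for further cases it may hold less often.

Outside that comparison, on the same geometries, the more reliable ωB97M-V/def2-TZVP gives electronic barriers of 38.3 kcal/mol for the 2-chlorophenyl member and 40.0 kcal/mol for the cyclopropyl member.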